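Start with the structures and read off which groups sit on the reacting atoms: `C[C:2]#[N+:6][CH2-:7].CN(C)[C:5]#[N:3]>>CN(C)[C:5]1=[N:3][CH2:7][N:6]=[C:2]1C`. The step drawn here, read from left to right, is a 1,3-dipolar cycloaddition of a nitrile ylide to a cyano group. What sits on the ylide, the left-hand molecule? A methyl group stands on C2, and C2 is triple-bonded to N6, the atom with the formal plus charge. C7, at the other end, is a methylene end with the formal minus charge. And its partner? A dimethylamino group stands on C5, and N3 is the terminal nitrogen of the cyano group. The right-hand side holds one neutral molecule, a ring of five atoms. Which bonds are new there? C2-C5 forms, and C7-N3 forms. Which bonds are gone? None breaks outright. C5-N3 is drawn triple on the left and double on the right. The carbon-nitrogen triple bond of the ylide is likewise drawn double in the ring, and both formal charges are gone.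

For both reaction energies the reactant side's energy is taken off the product side's: a difference between the separate, relaxed molecules of the two sides; energies, geometries and harmonic frequencies alike come from B3LYP-D3(BJ)/def2-SVP, gas phase; throughout this class two molecules become one; free energies are for ideal gases at 298.15 K, each species at 1 atm. The electronic reaction energy of this step, -68.7 kcal/mol, becomes -49.2 kcal/mol in free energy: the correction amounts to +19.5 kcal/mol. +15.5 kcal/mol is the entropy term by itself: two freely moving molecules have become one, which trades translation and rotation for vibration; the remaining +4.0 kcal/mol of the correction comes from zero-point energy and thermal enthalpy. For the 22,021 computed steps of whatever class in which two molecules become one, the largest with 28 non-hydrogen atoms, the median of the corrections is +18.1 kcal/mol and four in five fall between +16.1 kcal/mol and +19.7 kcal/mol; so a step of no known class is estimated by its electronic reaction energy plus 18.1 kcal/mol, with 2.0 kcal/mol as the margin. That margin comes from the classes counted, most of them cycloadditions, and does not hold for every class: many steps that join two molecules add only about 15 kcal/mol. Counting this class alone, 39 steps give a median correction of +18.8 kcal/mol, four in five between +18.3 kcal/mol and +19.8 kcal/mol; this step's own correction lies inside that range. On a further step of the class the estimate of the reaction energy in free energy is its electronic reaction energy plus 18.8 kcal/mol, give or take 1.0 kcal/mol (how far that range reaches from its median); the margins told here describe the correction's spread, not the reaction energy's accuracy. On this step, by the count of molecules alone, -68.7 kcal/mol plus 18.1 kcal/mol gives -50.6 kcal/mol, 1.4 kcal/mol from the computed -49.2 kcal/mol: inside the count's margin of 2.0 kcal/mol. The class's rule, worked likewise: -68.7 kcal/mol plus 18.8 kcal/mol gives -49.9 kcal/mol, 0.7 kcal/mol from the computed -49.2 kcal/mol, inside the class's margin of 1.0 kcal/mol; here the class's rule comes nearer.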